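As drawn, the reaction is `CCOC(=O)c1cc(C)[c:9]([N:6]=[N+:4]=[N-:3])[n:8]c1>>CCOC(=O)c1cc(C)[c:9]2[n:8](c1)[n:3][n:4][n:6]2`. C9 carries the azide chain of N6, N4 and N3 and stands next to the ring nitrogen N8. The other ring neighbour of C9 carries the methyl group, and the ester group sits on the ring carbon across from C9. What has to change? N3 and N8 have to join: the N8-N3 bond forms, and no drawn bond breaks.

The step drawn here, read from left to right, is an azide-tetrazole ring closure.

What could be guessed from the drawing alone? The forecaster reasoned that the linear azide resists the bending needed to reach N8. It argued that the ester should draw electron density away from N8 and weaken it as a nucleophile, and that this should nudge the barrier up. The methyl group was thought to help a little by pushing the chain toward N8. The forecaster expected the closed form to be favoured once the charge-separated azide was gone, and it reasoned that the ester should trim that gain.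

None of this is a number yet, and any number needs a stated convention: the setting, unless another is named: electronic energy, ωB97M-V/def2-TZVP//B3LYP-D3(BJ)/def2-SVP, the gas phase, with a barrier measured from the reactant at its lowest located minimum. How high is the saddle point, then? The calculation gives a 19.6 kcal/mol barrier in electronic energy above the reactant at its lowest located minimum at ωB97M-V/def2-TZVP//B3LYP-D3(BJ)/def2-SVP in the gas phase.

The blind forecast of 24.0 kcal/mol for the barrier in electronic energy above the reactant at its lowest located minimum at ωB97M-V/def2-TZVP//B3LYP-D3(BJ)/def2-SVP in the gas phase lies 4.4 kcal/mol over the calculated value.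

Is that bare electronic figure the one to quote? Zero-point energy is the vibrational energy a molecule retains in its lowest vibrational state. With that term included, the saddle point carries a 19.0 kcal/mol barrier in electronic energy with zero-point energy above the reactant at its lowest located minimum at ωB97M-V/def2-TZVP//B3LYP-D3(BJ)/def2-SVP in the gas phase. Enthalpy is the next question, and its answer is an 18.4 kcal/mol barrier in enthalpy above the reactant at its lowest located minimum at ωB97M-V/def2-TZVP//B3LYP-D3(BJ)/def2-SVP in the gas phase. The barrier, counted from the reactant at its lowest located minimum, falls by 1.2 kcal/mol when enthalpy takes the place of electronic energy at B3LYP-D3(BJ)/def2-SVP in the gas phase. What does free energy say? The calculation has a 20.0 kcal/mol barrier in free energy (harmonic, 1 atm) above the reactant at its lowest located minimum at ωB97M-V/def2-TZVP//B3LYP-D3(BJ)/def2-SVP in the gas phase. Does the handling of the low modes matter? Their treatment brings a 19.7 kcal/mol barrier in free energy (low modes after Grimme, 1 atm) above the reactant at its lowest located minimum at ωB97M-V/def2-TZVP//B3LYP-D3(BJ)/def2-SVP in the gas phase. The standard state remains to be checked, and there the values are a 20.0 kcal/mol barrier in free energy (harmonic, 1 M) above the reactant at its lowest located minimum at ωB97M-V/def2-TZVP//B3LYP-D3(BJ)/def2-SVP in the gas phase and a 19.7 kcal/mol barrier in free energy (low modes after Grimme, 1 M) above the reactant at its lowest located minimum at ωB97M-V/def2-TZVP//B3LYP-D3(BJ)/def2-SVP in the gas phase.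

Where does the step lead? The path ends with a reaction energy of -4.9 kcal/mol in electronic energy between the minima at the two ends of the path at ωB97M-V/def2-TZVP//B3LYP-D3(BJ)/def2-SVP in the gas phase. The separate species give a reaction energy of -4.9 kcal/mol in electronic energy between the reactant and the product, each at its lowest located minimum at ωB97M-V/def2-TZVP//B3LYP-D3(BJ)/def2-SVP in the gas phase. The geometry method gives a reaction energy of 1.0 kcal/mol in electronic energy between the minima at the two ends of the path at B3LYP-D3(BJ)/def2-SVP in the gas phase. The blind forecast of -4.0 kcal/mol for the reaction energy in electronic energy between the reactant and the product, each at its lowest located minimum at ωB97M-V/def2-TZVP//B3LYP-D3(BJ)/def2-SVP in the gas phase lies 0.9 kcal/mol over the calculated value and counts as a hit.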